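Reading the step `CCC(=O)c1ccccc1-[c:4]1[n:1][n:7][n:5](C)[n:2]1>>CCC(=O)c1ccccc1[C:4]#[N+:2][N-:5]C.[N:1]#[N:7]` from left to right, what is each molecule, and which bonds between the labelled atoms are gone on the product side?

C4 carries a benzene ring, and the ring carbon next to that attachment bears a ketone carbonyl with an ethyl group on it; N5 carries a methyl group. As drawn, from left to right, this step is a loss of dinitrogen from a 2-substituted tetrazole to a nitrile imine.

The left side holds one molecule, `CCC(=O)c1ccccc1-[c:4]1[n:1][n:7][n:5](C)[n:2]1`. Its five-membered ring contains one carbon and four nitrogen atoms. Within that ring, C4 is bonded to N1 and N2, N1 is bonded to N7, and N5 lies between N7 and N2. The right side holds two separate molecules. One is the nitrile imine `CCC(=O)c1ccccc1[C:4]#[N+:2][N-:5]C`, an open chain that runs from the benzene ring through C4 and N2 to N5. The other is dinitrogen `[N:1]#[N:7]`, made up of N1 and N7. Two bonds break: C4-N1 and N5-N7. No atom takes a new partner on the right. The bond between N7 and N1 is drawn as a triple bond in dinitrogen, and C4-N2 is drawn as a triple bond in the nitrile imine. The left side is drawn with formal charges nowhere. On the right, N2 bears a formal positive charge, and N5, which keeps its methyl group, bears a formal negative charge.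

All energies are electronic energies in the gas phase; only the level of the energy changes: the geometries are those of B3LYP-D3(BJ)/def2-SVP; a reaction energy is the difference between the separate, relaxed molecules of the two sides. From M06-2X/def2-TZVP to ωB97M-V/def2-TZVP this step's reaction energy goes from 21.1 kcal/mol to 26.4 kcal/mol, a shift of +5.3 kcal/mol. In this class, with 274 steps counted, the median shift is +3.6 kcal/mol, with eight of ten between +3.0 kcal/mol and +5.4 kcal/mol; this step, one of those counted, lies inside that span. With a further step of this class in hand, the class's rule gives its reaction energy at ωB97M-V/def2-TZVP as the one at M06-2X/def2-TZVP plus 3.6 kcal/mol; the margin is 1.8 kcal/mol, that span's farthest reach from its median; the margin is on the shift between the two levels alone, not on how accurate either level is. This step by the rule: 21.1 kcal/mol plus 3.6 kcal/mol comes to 24.7 kcal/mol, where ωB97M-V/def2-TZVP gives 26.4 kcal/mol; 1.7 kcal/mol apart, inside the margin.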